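Let us start where the forecaster started, with the drawing on the board: `N#Cc1cccc(/[CH:6]=[CH:2]\[CH2:3][O:9][C:4]#[N:7])c1>>N#Cc1cccc([C@H:6]([N:7]=[C:4]=[O:9])[CH:2]=[CH2:3])c1`. The forecaster thought of one cyclic shift through the six atoms C6, C2, C3, O9, C4 and N7. The step drawn here, read from left to right, is a [3,3]-sigmatropic rearrangement of an allylic cyanate or thiocyanate to an isocyanate or isothiocyanate.

We read the connections off the left side of the drawing. C6 carries the aryl ring with its cyano group and stands double-bonded to C2. C2 is bonded to C3, C3 holds O9, O9 is bonded to C4, and C4 is triple-bonded to N7. On the right side N7-C6 forms and O9-C3 breaks. In the same drawing C2-C6 drops to a single bond, C3-C2 rises to a double bond, C4-O9 rises to a double bond, and N7-C4 drops to a double bond.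

What should this cost? The forecaster reasoned that an isocyanate should be much more stable than its cyanate isomer. The forecaster argued that this pull would keep the barrier in check. The forecaster expected the same pull to leave the transition state central. The forecaster judged that the aryl ring on C6 would give up its conjugation with the alkene at a small price. The forecaster thought the ring could still support positive character at C6 on the way up. The forecaster reasoned that the cyano group would weaken that support slightly and nudge the barrier up. The forecaster assumed that the cis double bond would add a further small cost. This pull and these costs would fix the forecaster's number for the barrier. For the geometry, the forecaster pictured O9-C3 already well stretched and N7-C6 still long at the transition state.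

Now we turn to the calculation: what follows is free energy (harmonic, 1 M) at ωB97M-V/def2-TZVP on geometries from B3LYP-D3(BJ)/def2-SVP in the gas phase, with each barrier counted from the minimum at the reactant end of the path, wherever nothing else is named. The step as a whole comes to a -25.8 kcal/mol reaction energy in free energy (harmonic, 1 M) between the minima at the two ends of the path at ωB97M-V/def2-TZVP//B3LYP-D3(BJ)/def2-SVP in the gas phase. For the climb itself, the barrier in free energy (harmonic, 1 M) above the minimum at the reactant end of the path in the gas phase, always with the saddle point and the minima on both sides as optimised at B3LYP-D3(BJ)/def2-SVP, comes to 13.9 kcal/mol at B3LYP-D3(BJ)/def2-SVP, 21.5 kcal/mol at M06-2X/def2-TZVP, 21.3 kcal/mol at ωB97X-D/def2-SVP, 19.3 kcal/mol at ωB97X-D/def2-TZVP and 19.3 kcal/mol at ωB97M-V/def2-TZVP. The blind forecast of 24.0 kcal/mol for the barrier in free energy (harmonic, 1 M) above the minimum at the reactant end of the path at ωB97M-V/def2-TZVP//B3LYP-D3(BJ)/def2-SVP in the gas phase lies 4.7 kcal/mol over the calculated value.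

Along the path itself, the path runs in one stage. We take the breaking bond on the board and begin in the cyanate, which has O9-C3 at 1.48 Å at the reactant end of the path. In the optimised structure of the transition state we read O9-C3 at 2.05 Å at the transition state. The forecast of 2.00 Å for O9-C3 is 0.05 Å shorter than the calculated value and counts as a hit.

We come to the new bond from the other side of the path, where the isocyanate has N7-C6 at 1.44 Å at the product end of the path. The transition state has N7-C6 at 2.52 Å at the transition state. The forecast of 2.25 Å for N7-C6 is 0.27 Å shorter than the calculated value.

Lengths alone leave open how far each bond has come, so we want a second yardstick on the board: charges are IAO charges and bond orders are Wiberg bond orders in the IAO basis, at B3LYP-D3(BJ)/def2-SVP. The two bonds in question show an O9-C3 bond order of 0.33 at the transition state and an N7-C6 bond order of 0.15. Around C4 we find a C4-O9 bond order of 1.51 and an N7-C4 bond order of 2.39. The allyl part, C6 through C3, carries a C3-C2 bond order of 1.42 and a C2-C6 bond order of 1.51.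

We can put those values on a common scale. O9-C3 stands at 61% of its change in bond order, and N7-C6 stands at 15% of its change in bond order. On average the two forming and breaking bonds stand at 38% of their change in bond order, with a synchronicity of 0.40 at the transition state. As for the sequence, along the path O9-C3 changes before N7-C6. On the place of the saddle point along the path, the blind forecast that the transition state would be central does not hold: the saddle point is early.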